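What sits on the reacting atoms? In `C[NH:5]C` the nitrogen N5 carries two methyl groups and the hydrogen H5. In `C#[C:1][CH:8](C)C` the carbon C8 bears two methyl groups and one hydrogen, and it is bonded to C1, one of the two carbons of the triple bond.

Which bonds have to change? The products are `C[N:5](C)[CH:8](C)C` and `C#[CH:1]`. C8-N5 forms and C1-H5 forms. N5-H5 breaks and C8-C1 breaks. The reacting atoms make a ring of four atoms at the saddle point.

What would one expect from the structures alone? The forecaster reasoned that H5 must reach C1, so that N5 would have to approach C8 from the side of the departing alkynyl group. It reasoned that this arrangement should keep C8 at a long distance from nitrogen, with a low bond order between them. The forecaster argued that the alkynyl carbon would become very basic as it separates from C8 and should pull on H5 readily. The bond from nitrogen to hydrogen was therefore expected to be noticeably stretched, and its cleavage was expected to be further along than the formation of the bond from C8 to nitrogen. The forecaster thought that breaking a strong carbon-carbon bond with poor compensation should make the barrier very high.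

The saddle point and the energies are the RGD1 data set's: electronic energies at B3LYP-D3/TZVP in the gas phase, each side as the set optimised it, each molecule on its own. The set assigned the saddle point to this reaction with a trained classifier and reports no path followed from it at a DFT level. Bond orders (Wiberg, IAO basis) and IAO charges are ours, at B3LYP-D3(BJ)/def2-SVP on the set's geometries.

How long are the four bonds at the saddle point? The optimised structure has lengths of 1.80 Å for C1-H5 and 2.45 Å for C8-N5 and 1.04 Å for N5-H5 and 2.57 Å for C8-C1 at the transition state. For the nitrogen contact, the forecast of 2.20 Å for C8-N5 came out 0.25 Å too short. The forecast of 1.25 Å for N5-H5 came out 0.21 Å too long.

How far has each bond come? Among the breaking bonds, C8-C1 stands at 73% of its change in bond order, and N5-H5 stands at 19% of its change in bond order. Among the forming bonds, C8-N5 stands at 33% of its change in bond order, and C1-H5 stands at 16% of its change in bond order. Setting the carbon-carbon bond beside the new bond to nitrogen, C8-C1 is further along than C8-N5 at the transition state. About the two bonds at nitrogen, the blind forecast that N5-H5 would be further along than C8-N5 at the transition state has the numbers leaning against it: they put C8-N5 ahead, though not by enough on every measure for a firm call.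

Which side does the saddle point look like? On average the four forming and breaking bonds stand at 35% of their change in bond order at the transition state, and this is an early transition state.

How high is the climb? The calculation gives a barrier of 86.8 kcal/mol above the separate reactants. On that height, the blind forecast of 95.0 kcal/mol for the barrier came out 8.2 kcal/mol too high.

How do the two sides compare? The exchange comes with a reaction energy of 9.4 kcal/mol. For the back reaction there is a reverse barrier above the separate products that comes to 77.4 kcal/mol. A second calculation, at the more reliable ωB97M-V/def2-TZVP//B3LYP-D3(BJ)/def2-SVP and with each molecule at its lowest located minimum, gives this step a forward barrier of 93.8 kcal/mol.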